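Start with the ring of atoms in which the bonds change, the six reacting atoms at the saddle point, and read them off the reaction as drawn: `C[C:9]([O:7][CH2:1][C:4](CC#N)=[CH2:2])=[S:3]>>C[C:9](=[O:7])[S:3][CH2:2][C:4](CC#N)=[CH2:1]`. Walk round the left side of the arrow. C1 carries O7, O7 is joined to C9, C9 is double-bonded to S3, and C1 is joined through C4 to C2, the methylene end of the carbon-carbon double bond. C4 also bears the side chain with the cyano group. What has to happen? S3-C2 forms and O7-C1 breaks. C9-O7 rises to a double bond, S3-C9 drops to a single bond, C1-C4 rises to a double bond and C4-C2 drops to a single bond. On the right of the arrow, then, the sulfur holds the chain at C2, and C1 is the new methylene end. The step drawn here, read from left to right, is a concerted [3,3] rearrangement of an O-allylic thiono compound to the S-allylic thiolo compound.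

The saddle point and the minima on both sides were optimised at B3LYP-D3(BJ)/def2-SVP, and every other level you meet here is a single point on those structures. How high is the barrier of this step, and what does each level make of it? For everything below, the level is B3LYP-D3(BJ)/def2-SVP in the gas phase and the energies are given in electronic energy, unless something else is named; a barrier is counted from the reactant at its lowest located minimum. In the calculation, one set of structures, the saddle point and the minima on both sides as optimised at B3LYP-D3(BJ)/def2-SVP, gives a barrier in electronic energy above the reactant at its lowest located minimum in the gas phase of 30.3 kcal/mol at B3LYP-D3(BJ)/def2-SVP, 28.1 kcal/mol at B3LYP-D3(BJ)/def2-TZVP, 34.9 kcal/mol at M06-2X/def2-TZVP, 32.9 kcal/mol at PBE0-D3(BJ)/def2-SVP, 31.0 kcal/mol at PBE0-D3(BJ)/def2-TZVP and 33.6 kcal/mol at ωB97X-D/6-311+G(d,p).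

Now turn to the product end of the path. What energy separates the two ends of the step? Starting from the geometry's own level, you have a reaction energy of -12.6 kcal/mol between the reactant and the product, each at its lowest located minimum, in electronic energy at B3LYP-D3(BJ)/def2-SVP in the gas phase. The next name in the series brings a reaction energy of -14.7 kcal/mol between the reactant and the product, each at its lowest located minimum, in electronic energy at B3LYP-D3(BJ)/def2-TZVP//B3LYP-D3(BJ)/def2-SVP in the gas phase. Then comes a reaction energy of -12.9 kcal/mol between the reactant and the product, each at its lowest located minimum, in electronic energy at M06-2X/def2-TZVP//B3LYP-D3(BJ)/def2-SVP in the gas phase. Next you meet a reaction energy of -12.8 kcal/mol between the reactant and the product, each at its lowest located minimum, in electronic energy at PBE0-D3(BJ)/def2-SVP//B3LYP-D3(BJ)/def2-SVP in the gas phase. Beside it stands a reaction energy of -14.8 kcal/mol between the reactant and the product, each at its lowest located minimum, in electronic energy at PBE0-D3(BJ)/def2-TZVP//B3LYP-D3(BJ)/def2-SVP in the gas phase. The series closes with a reaction energy of -14.1 kcal/mol between the reactant and the product, each at its lowest located minimum, in electronic energy at ωB97X-D/6-311+G(d,p)//B3LYP-D3(BJ)/def2-SVP in the gas phase.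

Now set each of the other levels against the geometry's own, in the same order of names. Which way does each barrier shift, and by how much? Take the first pair: going from B3LYP-D3(BJ)/def2-SVP to B3LYP-D3(BJ)/def2-TZVP//B3LYP-D3(BJ)/def2-SVP, in electronic energy in the gas phase, lowers the barrier, counted from the reactant at its lowest located minimum, by 2.2 kcal/mol. For the next name, going from B3LYP-D3(BJ)/def2-SVP to M06-2X/def2-TZVP//B3LYP-D3(BJ)/def2-SVP, in electronic energy in the gas phase, raises the barrier, counted from the reactant at its lowest located minimum, by 4.6 kcal/mol. Turning to the next pair, going from B3LYP-D3(BJ)/def2-SVP to PBE0-D3(BJ)/def2-SVP//B3LYP-D3(BJ)/def2-SVP, in electronic energy in the gas phase, raises the barrier, counted from the reactant at its lowest located minimum, by 2.6 kcal/mol. In the same way, going from B3LYP-D3(BJ)/def2-SVP to PBE0-D3(BJ)/def2-TZVP//B3LYP-D3(BJ)/def2-SVP, in electronic energy in the gas phase, moves the barrier, counted from the reactant at its lowest located minimum, by 0.7 kcal/mol, which counts as about the same. Finally, going from B3LYP-D3(BJ)/def2-SVP to ωB97X-D/6-311+G(d,p)//B3LYP-D3(BJ)/def2-SVP, in electronic energy in the gas phase, raises the barrier, counted from the reactant at its lowest located minimum, by 3.3 kcal/mol.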